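The bonds to make and break stand in `c1cc([C:8]([O:2][CH2:7][C:4]#[CH:1])=[CH2:3])ccn1>>c1cc([C:8](=[O:2])[CH2:3][CH:1]=[C:4]=[CH2:7])ccn1`: C3-C1 forms and O2-C7 breaks. The starting material `[CH:1]#[C:4][CH2:7][O:2][C:8](=[CH2:3])c1ccncc1` is an ether with two different arms on O2. On one side sits C8, a carbon that carries a double bond to the terminal methylene C3 and also carries the pyridine ring. On the other side sits C7, a methylene joined to C4, and C4 is triple-bonded to C1, the alkyne end with its single hydrogen. The product `[CH2:7]=[C:4]=[CH:1][CH2:3][C:8](=[O:2])c1ccncc1` is a ketone: O2 is doubly bonded to C8, C3 is a methylene between C8 and C1, and C1, C4 and C7 make up a chain of three carbons joined by two double bonds.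

The step drawn here, read from left to right, is a propargyl Claisen-type [3,3]-sigmatropic rearrangement to an allene.

Walk along the starting material from one end of the reacting chain: C3, C8, O2, C7, C4, C1. The two atoms that get joined, C3 and C1, are the two ends of that chain, and O2-C7, the bond that breaks, is its middle bond. The rest of the bookkeeping is forced by the drawn structures: C8-O2 rises to a double bond, C3-C8 drops to a single bond, C7-C4 rises to a double bond, and C4-C1 drops to a double bond.

Now for what this substrate bears at those atoms. C8 holds the one substituent: the pyridine ring, a ring of six atoms with one nitrogen, bonded to C8 through the carbon para to that nitrogen. The ring is drawn the same on both sides of the arrow, and it ends up on the ketone carbon. C3 carries two hydrogens, C7 carries two hydrogens, C1 carries one hydrogen and C4 carries none, and every one of these hydrogens stays on its own carbon in the product. So C3-C1 joins a methylene to a carbon with one hydrogen, and neither of the two bears an alkyl group. At the saddle point the reacting atoms form a ring of six atoms, with C3-C1 forming and O2-C7 breaking in that same ring.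

At B3LYP-D3(BJ)/def2-SVP in the gas phase: electronic energies, counted from the minimum at the reactant end of the path; a bond's progress is the share made of its change in Wiberg bond order between the path's two ends. 22.2 kcal/mol up to the saddle point, -28.4 kcal/mol from end to end of the path. At the saddle point C3-C1 measures 2.06 Å (bond order 0.42) and O2-C7 measures 1.65 Å (bond order 0.65). 36%: so far, on the mean, the two forming and breaking bonds have come at the saddle point; over 206 steps of the class, computed alike, the median is 39%, and the middle eight tenths run from 35% to 40%: this step lies at the lower edge of that span, within a point of its end. Cut in two at their median reaction energy, -23.6 kcal/mol, these steps part so: the more downhill half has its saddle points at a median of 38%, the other half at 40%: in this class the bonds have come less far at the saddle points of the more downhill steps; this step is of the more downhill half. Beside two other classes computed alike, from the most downhill on, each with its median reaction energy and the median of how far the bonds have come at its saddle points: a 1,2-shift of hydrogen in a singlet carbene, 127 steps: -55.2 kcal/mol, 48%; this step's class, 206 steps: -23.6 kcal/mol, 39%; a loss of carbon dioxide from a 4-alkylidene beta-lactone to an allene, 60 steps: -3.3 kcal/mol, 61%. Eight of ten or more of the steps of this step's class keep within 4 points of its median; allow for as much on a next step of the class; less far the more downhill that next step is.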